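`F[C:1](=[CH2:5])[CH:7]=[O:2].C1C[CH:9]=[CH:8]1>>F[C:1]1=[CH:7][O:2][C@@H:9]2CC[C@@H:8]2[CH2:5]1`

`CC[C:1](=[CH2:5])[CH:7]=[O:2].C1C[CH:9]=[CH:8]1>>CC[C:1]1=[CH:7][O:2][C@H:9]2CC[C@H:8]2[CH2:5]1`

The two reactions shown share their class: either one, taken from left to right as drawn, is a hetero-Diels-Alder reaction of a heterodiene with an alkene.

The single change between the two structures is the group on C1: a fluorine atom in the fluoro member, an ethyl group in the ethyl member. On the left-hand side of each reaction stand two molecules. One is an open-chain molecule in which C1 carries that group, a double bond to the methylene carbon C5 and a single bond to C7, the aldehyde carbon, which has its double bond to O2. The other is cyclobutene, a four-membered carbon ring with its double bond between C8 and C9. On the right-hand side stands one molecule, with a new six-membered ring of C1, C7, O2, C9, C8 and C5, which shares C8 and C9 with the four-membered ring. Two bonds form between the molecules: C5-C8 forms and O2-C9 closes the ring. C5-C1 drops to a single bond, C7-O2 drops to a single bond and C8-C9 drops to a single bond. C1-C7 rises to a double bond. The changed group stands on C1 on both sides of each reaction, so it sits directly on an atom whose bonds change. That atom is bonded to C5, one end of a new bond, and on the right-hand side it is a carbon of the ring's double bond.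

For both members the reaction energy is taken between the separate, relaxed molecules of the two sides, right-hand side less left-hand side; the four reaction energies are electronic energies, computed at B3LYP-D3(BJ)/def2-SVP; reaction energies are ranked with their signs, the more negative being the lower, and not ranked at 1.0 kcal/mol or less apart; structures are not part of the comparison: reactants and products are the gas-phase ones in both media.

The fluoro member's reaction energy in the gas phase amounts to -35.8 kcal/mol, the ethyl member's to -34.6 kcal/mol: a difference of 1.2 kcal/mol, and the fluoro member lies lower.

Taken in a conductor-like polarizable continuum model of toluene, the reaction energy is -35.2 kcal/mol in the fluoro member's case and -33.3 kcal/mol in the ethyl member's; the two differ by 1.9 kcal/mol, with the fluoro member the lower.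

Run the ethyl member's reaction forwards and the fluoro member's backwards, on paper: the energy of that exchange is the ethyl member's reaction energy less the fluoro member's.

Between the gas phase and the conductor-like model of toluene the shifts in reaction energy are +0.6 kcal/mol for the fluoro member, +1.3 kcal/mol for the ethyl member; the difference between the two changes by 0.7 kcal/mol, from +1.2 kcal/mol to +1.9 kcal/mol.

The count for this class covers 112 pairs built from 141 reactions: a pair's difference changes by a median of 0.3 kcal/mol, against 1.4 kcal/mol for a reaction energy alone, both as sizes; in eight pairs out of ten the change is 0.7 kcal/mol or less; of 76 pairs with a lower member in the gas phase, that member is still the lower in the conductor-like model of toluene in 74, the other one in none, and the call is too close in 2; that count includes this pair.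

On a further pair from this class, the difference in the gas phase serves as the estimate in the conductor-like model of toluene, to within 0.7 kcal/mol eight times out of ten; in 74 of the 76 ranked pairs the lower member stays the same; the 0.3 kcal/mol of a difference compares with 1.4 kcal/mol for a reaction energy on its own: at least double; the accuracy of the continuum model is not what these counts test.

This pair: a change of 0.7 kcal/mol in the difference, within the 0.7 kcal/mol that covers eight pairs in ten; the ranking is the same both times: the fluoro member lies lower in the gas phase and in the conductor-like model of toluene.

How often such an estimate holds was counted on some computed cases of the class; for further cases it may hold less often.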